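`C=[C:3](C)[C:8](O)(O)[C-:5]=[NH2+:7]`

C5-C3 and C8-C3 are the bonds to be made and broken in `C=[C:3](C)[C:8](O)(O)[C-:5]=[NH2+:7]>>C=[C:3](C)[C:5]([NH2:7])=[C:8](O)O`. A carbon-carbon bond forms, a carbon-carbon bond breaks, a carbon-carbon single bond becomes a double bond and a carbon-nitrogen double bond becomes a single bond: this step and the other members of its class, steps that start from one molecule, taken from a public data set and computed anew, share this pattern of bonds. Membership goes by the changing bonds and by which of them share an atom, not by what else the molecule bears; the largest member has 10 non-hydrogen atoms.

What does the reactant hold at these atoms? It is one open chain, with no ring as drawn. C8 has four single bonds: to two hydroxyl groups, to C3 and to C5. C3 bears a methyl group and a methylene end, the latter through a double bond. C5 bears no hydrogen; its only neighbours are C8 and N7, and it carries the formal negative charge. N7 is joined to C5 by a double bond, bears two hydrogens and carries the formal positive charge.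

What has to happen at these atoms? C3, with its methyl group and methylene end, shifts from C8 to the neighbouring C5: C8-C3 breaks and C5-C3 forms. C5-N7 drops to a single bond, and C8-C5 rises to a double bond.

What is new in the product? In `C=[C:3](C)[C:5]([NH2:7])=[C:8](O)O` the formal charges are gone. C5 now bears C3, the amino group N7 and a double bond to C8, and C8 bears the two hydroxyl groups and that double bond.

Both barriers are electronic energies in the gas phase, counted from the minimum at the reactant end of the path, on geometries from B3LYP-D3(BJ)/def2-SVP. From B3LYP/def2-SVP to B3LYP-D3(BJ)/def2-SVP this step's barrier goes from 28.4 kcal/mol to 28.6 kcal/mol: by +0.2 kcal/mol. Of its class 137 steps are computed alike: for them that move has a median of +0.2 kcal/mol, and eight of ten lie between -0.4 kcal/mol and +0.6 kcal/mol: this step lies inside that span. The class's median move is small, +0.2 kcal/mol, so it is the allowance that counts; for a next step computed alike expect the barrier at B3LYP-D3(BJ)/def2-SVP within 0.6 kcal/mol of its barrier at B3LYP/def2-SVP plus the class's median: in the class itself that held for eight of ten or more of the steps. Taken as it is, this step's barrier at B3LYP/def2-SVP misses the one at B3LYP-D3(BJ)/def2-SVP by 0.2 kcal/mol; the class's median added gives a sum of 28.6 kcal/mol, 0.0 kcal/mol away: within the allowance. This step belongs to the 137 steps counted.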